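`C=CC[N+:8](=[CH2:2])[O-:5].C1CC1[CH:6]=[CH2:7]`

Structures as drawn: the nitrone `C=CC[N+:8](=[CH2:2])[O-:5]` carries an allyl group on N8, and its reacting ends are C2 and O5. The partner is a terminal alkene with carbons C6 and C7. C7 is a bare methylene end, and C6 bears the one group that varies: cyclopropyl in `[CH2:7]=[CH:6]C1CC1`, pentafluoroethyl in `[CH2:7]=[CH:6]C(F)(F)C(F)(F)F`. The change therefore sits directly on an atom that gains a bond. C2-C6 forms, O5-C7 forms, and the reacting atoms make a ring of five atoms at the endo transition state of each member.

The forecaster reasoned that cyclopropyl would conjugate with the alkene through its bent bonds and that this conjugation would be lost as C6 becomes saturated. It reasoned that such an alkene would not be strongly activated toward a nitrone. The forecaster thought that pentafluoroethyl would lower the vacant orbital of the alkene and strengthen charge transfer from the nitrone. It expected some cost in energy from the size of that group in the endo arrangement. It expected the electronic gain to outweigh that cost only moderately. The forecaster concluded that the pentafluoroethyl member would have the lower barrier.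

Now the barriers. The level is ωB97M-V/def2-TZVP//B3LYP-D3(BJ)/def2-SVP in the gas phase and the energies are given in electronic energy, unless something else is named; a barrier is counted from the separated molecules. The blind forecast that the pentafluoroethyl member would have the lower barrier holds: the barrier in electronic energy above the separated molecules at ωB97M-V/def2-TZVP//B3LYP-D3(BJ)/def2-SVP in the gas phase for the cyclopropyl member, 14.3 kcal/mol, is higher than that for the pentafluoroethyl member, 8.0 kcal/mol. As for the size of the gap, the blind forecast of 2.0 kcal/mol for the gap by which the pentafluoroethyl member would lie below the other, both barriers taken in electronic energy above the separated molecules at ωB97M-V/def2-TZVP//B3LYP-D3(BJ)/def2-SVP in the gas phase, came out 4.3 kcal/mol too small. Going from one member to the other, the barrier in electronic energy above the separated molecules at ωB97M-V/def2-TZVP//B3LYP-D3(BJ)/def2-SVP in the gas phase of the pentafluoroethyl member lies 6.3 kcal/mol below that of the cyclopropyl member.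

Next, the two transition states. By bond order is meant the Wiberg bond order in the IAO basis, by charge the IAO charge, at B3LYP-D3(BJ)/def2-SVP. C6 holds the group, and C2-C6 is the bond to ask about. In the calculation, C2-C6 has covered 42% of the way to its product bond order at the transition state of the cyclopropyl member, and C2-C6 has covered 37% of the way to its product bond order at the transition state of the pentafluoroethyl member. Then the two new bonds side by side. At the transition state of the cyclopropyl member, C2-C6 and O5-C7 are about equally far along. O5-C7 and C2-C6 are about equally far along at the transition state of the pentafluoroethyl member. Turning to O5-C7 and to the nitrone carbon, the two members are about the same in the share of its change in bond order that O5-C7 has made and the charge on C2, all at the transition state.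

Now the charges on the other reacting atoms, with C6 carrying the group. Here the charge on C6 at the transition state of the pentafluoroethyl member, -0.25 e, is more negative than that at the transition state of the cyclopropyl member, -0.16 e. At the methylene end, the charge on C7 at the transition state of the cyclopropyl member, -0.23 e, is more negative than that at the transition state of the pentafluoroethyl member, -0.20 e. On the nitrone oxygen, the charge on O5 at the transition state of the cyclopropyl member, -0.43 e, is more negative than that at the transition state of the pentafluoroethyl member, -0.40 e.

Where the step ends: the reaction energy in electronic energy between the separate, relaxed molecules of the two sides at ωB97M-V/def2-TZVP//B3LYP-D3(BJ)/def2-SVP in the gas phase for the pentafluoroethyl member, -36.2 kcal/mol, is lower than that for the cyclopropyl member, -33.3 kcal/mol.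

Last check, the barriers at the geometry's own level: the barrier in electronic energy above the separated molecules at B3LYP-D3(BJ)/def2-SVP in the gas phase for the cyclopropyl member, 9.1 kcal/mol, is higher than that for the pentafluoroethyl member, 1.8 kcal/mol.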